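Which bonds have to be made, and which double bonds have to give way, in `O=[C:8]=[CH:6]Cl.CC(C)[C:1](C)=[C:4]=O>>CC(C)[C@@:1]1(C)[C:8](=O)[C@@H:6](Cl)[C:4]1=O`? C6-C4 forms. C8-C1 forms. C6-C8 drops to a single bond, and C1-C4 drops to a single bond. That is my list, and I commit to it.

The step drawn here, read from left to right, is a [2+2] cycloaddition of two ketenes to a cyclobutane-1,3-dione.

Now I read the two molecules off the drawing. One carries a chlorine and a hydrogen on C6, and its central carbon is C8. The other carries a methyl and an isopropyl group on C1, and its central carbon is C4. So each new bond joins the central carbon of one molecule to the outer carbon of the other. The ring of the product runs C1, C8, C6, C4, four carbons in all. C8 and C4 keep their oxygens as ring carbonyls. C1 ends up as a quaternary carbon, and C6 keeps its chlorine and its hydrogen.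

Next I fix where the structures come from. The saddle point and the minima on both sides were optimised at B3LYP-D3(BJ)/def2-SVP in the gas phase. Every other level here is a single point on those structures.

That leaves me with open questions. How high is the barrier at the level of the optimisation? What do the other levels give for this same saddle point? How far does each one stand from the optimisation's own value? And what becomes of the reaction energy?

Energies are given in electronic energy at B3LYP-D3(BJ)/def2-SVP in the gas phase, unless something else is named, and a barrier is counted from the separated molecules.

I begin with the level that made the structures. There the step has a 17.5 kcal/mol barrier in electronic energy above the separated molecules at B3LYP-D3(BJ)/def2-SVP in the gas phase. Now the single points, one to a sentence. The first of them gives a 23.1 kcal/mol barrier in electronic energy above the separated molecules at B3LYP/6-31G(d)//B3LYP-D3(BJ)/def2-SVP in the gas phase. The second has a 23.9 kcal/mol barrier in electronic energy above the separated molecules at B3LYP/def2-SVP//B3LYP-D3(BJ)/def2-SVP in the gas phase. The third brings a 21.6 kcal/mol barrier in electronic energy above the separated molecules at M06-2X/6-311+G(d,p)//B3LYP-D3(BJ)/def2-SVP in the gas phase.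

Now the other end of the step, the product against the two ketenes. For the level of the structures I write down a reaction energy of -35.1 kcal/mol in electronic energy between the separate, relaxed molecules of the two sides at B3LYP-D3(BJ)/def2-SVP in the gas phase. The first single point has a reaction energy of -28.8 kcal/mol in electronic energy between the separate, relaxed molecules of the two sides at B3LYP/6-31G(d)//B3LYP-D3(BJ)/def2-SVP in the gas phase. The second gives a reaction energy of -27.5 kcal/mol in electronic energy between the separate, relaxed molecules of the two sides at B3LYP/def2-SVP//B3LYP-D3(BJ)/def2-SVP in the gas phase. The third brings a reaction energy of -34.2 kcal/mol in electronic energy between the separate, relaxed molecules of the two sides at M06-2X/6-311+G(d,p)//B3LYP-D3(BJ)/def2-SVP in the gas phase.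

I go back to the barriers and take the single points in the same order. Set against B3LYP-D3(BJ)/def2-SVP, B3LYP/6-31G(d)//B3LYP-D3(BJ)/def2-SVP raises the barrier, counted from the separated molecules, by 5.7 kcal/mol, both in electronic energy in the gas phase. I write that down and take the second one. Set against B3LYP-D3(BJ)/def2-SVP, B3LYP/def2-SVP//B3LYP-D3(BJ)/def2-SVP raises the barrier, counted from the separated molecules, by 6.5 kcal/mol, both in electronic energy in the gas phase. I write that down too and turn to the third. Set against B3LYP-D3(BJ)/def2-SVP, M06-2X/6-311+G(d,p)//B3LYP-D3(BJ)/def2-SVP raises the barrier, counted from the separated molecules, by 4.1 kcal/mol, both in electronic energy in the gas phase.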